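Look at what sits on the labelled atoms in `CCC[C:6]#[N+:8][S-:7].C=CC[CH:1]=[CH2:9]>>C=CC[C@H:1]1[S:7][N:8]=[C:6](CCC)[CH2:9]1`. The step drawn here, read from left to right, is a 1,3-dipolar cycloaddition of a nitrile sulfide to an alkene. The nitrile sulfide `CCC[C:6]#[N+:8][S-:7]` offers a chain of three labelled atoms: C6, N8 and S7. C6 carries a propyl group and is joined to N8 by a triple bond. N8 is the middle atom of the chain, has a formal positive charge, and is bonded to C6 and S7 alone. S7 is the end atom, has a formal negative charge, and carries no group. The partner `C=CC[CH:1]=[CH2:9]` is a chain of five carbons with a double bond at each end and one methylene group between them. The double bond that reacts is C9-C1. C9 is a bare methylene end with two hydrogens. C1 bears one hydrogen and an allyl group. The double bond of that allyl group carries no labels and stands unchanged in the product.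

Two bonds form in this step. C6-C9 forms, joining the carbon with the propyl group to the methylene end of the alkene. S7-C1 forms, joining the sulfur to the carbon with the allyl group. C6-N8 drops to a double bond, and C9-C1 drops to a single bond. No bond breaks, and every atom of both molecules stays in the product.

What is new in `C=CC[C@@H:1]1[CH2:9][C:6](CCC)=[N:8][S:7]1` is a five-membered ring, and the drawing has no formal charges. C6 now bears the propyl group and a double bond to N8, S7 links N8 to C1, C9 is a ring methylene, and C1 bears the allyl group and one hydrogen as a stereocentre.

Both barriers count from the separated molecules, at B3LYP-D3(BJ)/def2-SVP, with geometries and harmonic frequencies of that level, as ideal gases at 298.15 K and 1 atm each; in this class two molecules meet at the saddle point. A Gibbs free energy of activation adds to the electronic barrier the changes in zero-point energy, thermal enthalpy and, times minus the temperature, entropy. This reaction's barrier: 4.1 kcal/mol in electronic energy, 16.7 kcal/mol in free energy; the correction is +12.6 kcal/mol. Two molecules become one unit at the saddle point, so free motion turns into vibration: the entropy term alone comes to +12.1 kcal/mol. 491 reactions of the class are counted: their median correction is +13.3 kcal/mol, and four of five run from +12.2 kcal/mol to +14.8 kcal/mol; here it lies inside that range. What to try on a further reaction of the class: add 13.3 kcal/mol, allow a margin of 1.5 kcal/mol; at least four cases in five stayed inside that. Here: 4.1 kcal/mol plus 13.3 kcal/mol makes 17.4 kcal/mol, against 16.7 kcal/mol computed: 0.7 kcal/mol apart, inside the margin.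

How often such an estimate holds was counted on some computed cases of the class; for further cases it may hold less often.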